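The question: for the step `[O-:1][c:6]1nnc(c(c1)C(/C=C/c1ccccc1)=O)-c1ccccc1.[CH3:4][Cl:9]>>c1ccccc1/C=C/C(c1c[c:6](nnc1-c1ccccc1)[O:1][CH3:4])=O.[Cl-:9]`, which bonds change, what does the transition state look like, and how high is the step?

O1-C4 has to form and C4-Cl9 has to break. In kind, the step is a halide displacement at carbon by an aryloxide. The substrate holds a six-membered ring with two adjacent nitrogens. That ring also bears a phenyl group and an unsaturated ketone side chain that carries a second phenyl group. O1 bears the formal negative charge and sits on C6, a ring carbon. The neighbours of C6 are a ring nitrogen and a ring carbon that bears hydrogen. C4 is the methyl carbon, with three hydrogens and Cl9 on it. In the products, O1 is bonded to both C6 and C4, and Cl9 stands alone as chloride.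

Three questions are open. How long are the two changing bonds at the saddle point? What bond orders do they have there, and what of the bond that joins O1 to the ring? Which partner gives up electrons?

The chloromethane has C4-Cl9 at 1.81 Å at the path's start. At the saddle point, the calculation gives an O1-C4 length of 1.97 Å and C4-Cl9 at 2.29 Å at the saddle point. For comparison, the methyl ether in the products has O1-C4 of length 1.45 Å at the end of the path.

Now the bond orders. In this answer, GFN2-xTB yielded the Wiberg bond orders and the charges. The two bonds at C4 show O1-C4 with a bond order of 0.38 at the saddle and C4-Cl9 with a bond order of 0.49. The ring side of O1 shows C6-O1 with a bond order of 1.39.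

As for the electrons, the substrate has given up charge at the saddle point, and the chloromethane has taken up charge at the saddle point.

How high is the step, and where does it finish? For the energies, the scale is gas-phase free energy (Grimme's treatment of low modes, 298 K, 1 atm), from the separate molecules, unless said otherwise. A neural network potential named OrbMol v2 gave both geometries and energies. The climb comes out as a barrier that comes to 18.7 kcal/mol. For the step as a whole, the computation shows a 4.0 kcal/mol reaction energy between the separate, relaxed molecules of both sides. The barrier belongs to one starting conformer. The potential was fitted to ωB97M-V in def2-TZVPD. In a polar solvent, which stabilises the halide ion, such an alkylation as a rule runs downhill; the uphill reaction energy holds for the gas phase.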